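The reactant `C/[C:7]([C:4](=[O:2])[O:6]O)=[CH:9]\N` can be described from its drawn structure alone. C7 carries a methyl group and the carbonyl carbon C4, and it is joined by a double bond to C9, which bears an amino group and one hydrogen. C4 is double-bonded to O2 and single-bonded to O6, and O6 is the inner oxygen of a hydroperoxy unit. In the product `C[C:7](=[C:4]=[O:2])[C@H:9](N)[O:6]O` that hydroperoxy unit stands on C9, next to the amino group, and C4 keeps only O2 and C7 as neighbours.

The changes follow from comparing the two drawings. C9-O6 forms. C4-O6 breaks. C7-C9 drops to a single bond, and C4-C7 rises to a double bond, so that C7, C4 and O2 become a chain of two cumulated double bonds. At the saddle point the reacting atoms O6, C4, C7 and C9 form a ring of four atoms, across which the hydroperoxy group passes from C4 to C9.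

The case is of interest here for one narrow matter. The saddle point and the minima on both sides were optimised at a single level, and the other levels enter as single points on those geometries. How high is the barrier at each level? How far does the number move when the level is exchanged? What is shown concerns these levels and this one saddle point.

The convention comes before any energy: the level is B3LYP-D3(BJ)/def2-SVP in the gas phase and the energies are given in electronic energy, unless something else is named; a barrier is counted from the minimum at the reactant end of the path.

For the barrier of the migration the calculation gives the following: with the saddle point and the minima on both sides kept as optimised at B3LYP-D3(BJ)/def2-SVP, the barrier in electronic energy above the minimum at the reactant end of the path in the gas phase comes to 48.7 kcal/mol at B3LYP/def2-SVP, 48.9 kcal/mol at ωB97M-V/def2-TZVP and 48.6 kcal/mol at B3LYP-D3(BJ)/def2-SVP.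

The energy between the two end minima is a separate quantity. With the geometry's own functional the calculation gives a reaction energy of 31.6 kcal/mol in electronic energy between the minima at the two ends of the path at B3LYP-D3(BJ)/def2-SVP in the gas phase. Leaving out the dispersion term, it gives a reaction energy of 31.9 kcal/mol in electronic energy between the minima at the two ends of the path at B3LYP/def2-SVP//B3LYP-D3(BJ)/def2-SVP in the gas phase. The third level yields a reaction energy of 28.5 kcal/mol in electronic energy between the minima at the two ends of the path at ωB97M-V/def2-TZVP//B3LYP-D3(BJ)/def2-SVP in the gas phase.

There remain the shifts of the barrier against the geometry's own level, taken in the same order of levels. According to the calculation, going from B3LYP-D3(BJ)/def2-SVP to B3LYP/def2-SVP//B3LYP-D3(BJ)/def2-SVP, in electronic energy in the gas phase, moves the barrier, counted from the minimum at the reactant end of the path, by 0.0 kcal/mol, which counts as about the same. For the other functional with its own basis set, going from B3LYP-D3(BJ)/def2-SVP to ωB97M-V/def2-TZVP//B3LYP-D3(BJ)/def2-SVP, in electronic energy in the gas phase, moves the barrier, counted from the minimum at the reactant end of the path, by 0.3 kcal/mol, which counts as about the same.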